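Start with the drawing of `[H]/N=[C:4](\C[C:5](C)=[O:2])[NH:6]C`. C4 is an amidine carbon: it carries an imine nitrogen with one hydrogen, the methylamino nitrogen N6, and a methylene group. That methylene group links C4 to the ketone carbon C5, which bears a methyl group and the carbonyl oxygen O2. The two reacting carbons are thus separated by a single saturated carbon, and each of them holds one heteroatom that ends up on the other.

The product `[H]/N=[C:4]1\C[C:5](C)([NH:6]C)[O:2]1` shows the exchange. N6-C5 forms and C4-O2 forms, while N6-C4 breaks. C5-O2 drops to a single bond. The methylamino group has moved from the amidine carbon to the former ketone carbon, and the oxygen now bridges C4 and C5, closing a small ring made of O2, C4, the methylene carbon and C5. The imine nitrogen stays on C4 throughout.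

At the saddle point the reacting atoms form a ring of four atoms: C4, N6, C5 and O2. The saddle point and the minima on both sides of it were optimised at B3LYP-D3(BJ)/def2-SVP; every other level named below was then applied as a single point to those same structures.

How high is the barrier for this swap, and what does the choice of level do to the number? A convention comes before any energy: the level is B3LYP-D3(BJ)/def2-SVP in the gas phase and the energies are given in electronic energy, unless something else is named; a barrier is counted from the minimum at the reactant end of the path.

The shifts come before the barriers. Leaving the dispersion correction out while keeping the basis set, going from B3LYP-D3(BJ)/def2-SVP to B3LYP/def2-SVP//B3LYP-D3(BJ)/def2-SVP, in electronic energy in the gas phase, moves the barrier, counted from the minimum at the reactant end of the path, by 0.4 kcal/mol, which counts as about the same. With the next level, going from B3LYP-D3(BJ)/def2-SVP to M06-2X/def2-TZVP//B3LYP-D3(BJ)/def2-SVP, in electronic energy in the gas phase, moves the barrier, counted from the minimum at the reactant end of the path, by 0.4 kcal/mol, which counts as about the same. For the remaining level, going from B3LYP-D3(BJ)/def2-SVP to ωB97M-V/def2-TZVP//B3LYP-D3(BJ)/def2-SVP, in electronic energy in the gas phase, lowers the barrier, counted from the minimum at the reactant end of the path, by 1.7 kcal/mol.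

Now the barriers themselves, in the same order of levels: keeping the structures of the saddle point and of the minima on both sides as B3LYP-D3(BJ)/def2-SVP gave them, the barrier in electronic energy above the minimum at the reactant end of the path in the gas phase is 77.2 kcal/mol at B3LYP-D3(BJ)/def2-SVP, 77.6 kcal/mol at B3LYP/def2-SVP, 77.6 kcal/mol at M06-2X/def2-TZVP and 75.5 kcal/mol at ωB97M-V/def2-TZVP.

What about the energy balance between the open keto amidine and the ring compound? At the geometry's own level the calculation finds a reaction energy in electronic energy between the minima at the two ends of the path at B3LYP-D3(BJ)/def2-SVP in the gas phase that comes to 18.1 kcal/mol. The single point that leaves out the dispersion correction yields a reaction energy in electronic energy between the minima at the two ends of the path at B3LYP/def2-SVP//B3LYP-D3(BJ)/def2-SVP in the gas phase that comes to 17.5 kcal/mol. Next comes a reaction energy in electronic energy between the minima at the two ends of the path at M06-2X/def2-TZVP//B3LYP-D3(BJ)/def2-SVP in the gas phase that comes to 14.9 kcal/mol. The series closes with a reaction energy in electronic energy between the minima at the two ends of the path at ωB97M-V/def2-TZVP//B3LYP-D3(BJ)/def2-SVP in the gas phase that comes to 14.1 kcal/mol.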